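Student: When ethane adds across `C[C-]=[N+]=C(C)O`, which bonds change, and what does the saddle point look like?

Tutor: Let us begin with the drawn structures, `C[C-:8]=[N+:2]=[C:5](C)O.C[CH3:7]>>C/[C:8](=[N:2]/[CH:5](C)O)[CH2:7]C`. In the reactant `C[C-:8]=[N+:2]=[C:5](C)O`, the nitrogen N2 sits between two carbons. C8 carries a methyl group and the formal negative charge; N2 carries the formal positive charge. C5 carries a methyl group and a hydroxyl group. The partner is ethane, `C[CH3:7]`, where C7 bears a methyl group and the hydrogen H7. In the product `C/[C:8](=[N:2]/[CH:5](C)O)[CH2:7]C`, C7 is bonded to C8 and the former H7 sits on C5. So two bonds form, C7-C8 and C5-H7, and one bond, C7-H7, breaks. The double bond drawn between C5 and N2 drops to a single bond. The reacting atoms C8, N2, C5, H7 and C7 make up a ring of five at the saddle point.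

Now the questions. How close are the two carbons at the saddle point, and where does the hydrogen stand between its two carbons? For the carbon pair the calculation gives a C7-C8 distance of 2.57 Å at the transition state. For the hydrogen it finds that C5-H7 at the transition state, 1.31 Å, is shorter than C7-H7, 1.42 Å.

Distances of different kinds of bond are awkward to set side by side, and bond orders help here. A word on terms: by bond order is meant the Wiberg bond order in the IAO basis, by charge the IAO charge, at B3LYP-D3(BJ)/def2-SVP on the data set's geometries. Which of the two new bonds has come further? The calculation finds that at the transition state, C5-H7 is further along than C7-C8. In shares of each bond's change, C5-H7 has made 53% of its change in bond order at the transition state, and C7-C8 has made 32% of its change in bond order. For the breaking bond, C7-H7 has made 53% of its change in bond order. Does the saddle point look like one side or the other? By the calculation, on average the three forming and breaking bonds stand at 46% of their change in bond order, and the transition state is central. And what of the link between C5 and N2? The calculation gives a C5-N2 bond order of 1.10 at the transition state.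

Does the carbon that gives up its hydrogen hold charge there? The calculation gives C7 with a charge of -0.35 e and H7 with a charge of 0.12 e.

Only now do we need energies, and a convention for them: what follows is electronic energy at B3LYP-D3/TZVP in the gas phase wherever nothing else is named, with each barrier counted from the separate reactants, each as the data set optimised it on its own. Bond orders and charges are ours, at B3LYP-D3(BJ)/def2-SVP on the geometries of the RGD1 data set; the energies are that set's own, at B3LYP-D3/TZVP; the set assigned the saddle point to this reaction with a trained classifier, and it reports no path followed from it at a DFT level. How high is the climb? The calculation gives a barrier in electronic energy at B3LYP-D3/TZVP in the gas phase (above the separate reactants, each as the data set optimised it on its own) that comes to 39.2 kcal/mol. How do the two sides compare? The calculation gives a reaction energy of -41.1 kcal/mol in electronic energy at B3LYP-D3/TZVP in the gas phase (between the molecules of the two sides, each as the data set optimised it on its own). For the way back, the calculation gives an 80.2 kcal/mol reverse barrier in electronic energy at B3LYP-D3/TZVP in the gas phase (above the product as the data set optimised it on its own).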